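Note to self, straight off the drawing of `C[N-:8][N+:6]#[C:2]C(F)(F)F.c1coc(C[C:1]#[CH:9])n1>>C[n:8]1[n:6][c:2](C(F)(F)F)[c:1](Cc2ncco2)[cH:9]1`: a trifluoromethyl group on C2, a methyl group on N8, a methylene group on C1, a hydrogen on C9.

The step drawn here, read from left to right, is a 1,3-dipolar cycloaddition of a nitrile imine to an alkyne.

The nitrile imine `C[N-:8][N+:6]#[C:2]C(F)(F)F` is an open chain of three reacting atoms: C2 triple-bonded to N6, N6 singly bonded to N8, with a formal plus charge on N6 and a formal minus charge on N8. The alkyne `[CH:9]#[C:1]Cc1ncco1` is terminal: C1 and C9 share the triple bond, and the methylene group on C1 links it to an oxazole ring at the ring carbon between oxygen and nitrogen. The product `C[n:8]1[cH:9][c:1](Cc2ncco2)[c:2](C(F)(F)F)[n:6]1` is a pyrazole, a five-membered ring made of N8, N6, C2, C1 and C9, and it carries no formal charges.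

Two bonds are new on the product side. C2-C1 forms between the carbon bearing the trifluoromethyl group and the inner alkyne carbon, and N8-C9 forms between the methylated nitrogen and the alkyne end. No bond is gone outright: C2-N6 and C1-C9 are triple in the reactants and are ring bonds in the product, each a double bond in a drawing with localised bonds. The trifluoromethyl group and the methylene arm end up on neighbouring ring carbons, C9 stands right beside the methylated nitrogen, and N6 is a ring nitrogen with no substituent.

The geometries come from B3LYP-D3(BJ)/def2-SVP and stay the same at both levels; the comparison is of electronic energies in the gas phase; by reaction energy is meant the difference between the separate, relaxed molecules of the two sides. The reaction energy of this step is -117.9 kcal/mol at B3LYP-D3(BJ)/def2-SVP, -107.7 kcal/mol at B3LYP-D3(BJ)/def2-TZVP; that is a shift of +10.2 kcal/mol. Over 384 counted steps of this class, the shift has a median of +8.7 kcal/mol, eight of ten from +7.9 kcal/mol to +10.2 kcal/mol; among those counted, this step lies at the upper end of that span. As to a further step of the class, the estimate of the reaction energy at B3LYP-D3(BJ)/def2-TZVP is the value at B3LYP-D3(BJ)/def2-SVP plus 8.7 kcal/mol; the margin is 1.5 kcal/mol (how far the span above reaches from its median); the margin is on the shift between the two levels alone, not on how accurate either level is. This step by the rule: -117.9 kcal/mol plus 8.7 kcal/mol comes to -109.2 kcal/mol, where B3LYP-D3(BJ)/def2-TZVP gives -107.7 kcal/mol, a gap of 1.5 kcal/mol, inside the margin.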